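`Cn1cc[n:2]c1.C1CCC([CH2:6][Br:9])C1`

N2 sits in the five-membered ring of `Cn1cc[n:2]c1`, a ring of two nitrogens and three carbons. N2 bears no group of its own, and the methyl group stands on the other ring nitrogen. In `[Br:9][CH2:6]C1CCCC1`, C6 is a methylene carbon that carries Br9 on one side and the cyclopentyl ring on the other. The reaction as drawn is `Cn1cc[n:2]c1.C1CCC([CH2:6][Br:9])C1>>Cn1cc[n+:2]([CH2:6]C2CCCC2)c1.[Br-:9]`. N2-C6 forms and C6-Br9 breaks. On the right of the arrow N2 carries a formal positive charge, and Br9 stands alone as an anion. The step drawn here, read from left to right, is a Menshutkin-type alkylation of an azine or azole at nitrogen by an alkyl halide.

From these structures the forecaster reasoned that the neutral ring nitrogen would attack C6 from the back and push out bromide. The forecaster expected charge to separate along the path. It reasoned that the polar medium would stabilise the transition state and the ion pair. It guessed a figure for the barrier from the range it assigned to an azole and a primary bromide. The transition state should sit central on the path. The forecaster argued that N2-C6 would begin to form before C6-Br9 had lengthened much. It concluded that the cleavage of C6-Br9 would complete behind the saddle point. The path should run in one continuous stage through a single transition state.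

How many stages does the path have? The blind forecast that the path would run in one stage holds: the path has a single stage.

Energies and bond orders come in from here on. Unless the sentence names something else, read every energy as electronic energy at B3LYP-D3(BJ)/ma-def2-SVP (with p functions on hydrogen) in a conductor-like polarizable continuum model of acetonitrile and every barrier as measured from the complex of the two partners; the geometries were optimised in that medium too. The bond orders are of Wiberg's kind, in the IAO basis. Take the atoms N2, C6 and Br9 on the climb: once 24% of the stretch of the path in which the bonds change lies behind, the electronic energy at B3LYP-D3(BJ)/ma-def2-SVP (with p functions on hydrogen) in a conductor-like polarizable continuum model of acetonitrile has come to 16.7 kcal/mol above the complex of the two partners; N2-C6 measures 2.47 Å (bond order 0.12), C6-Br9 measures 2.32 Å (0.70).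

Where does the transition state lie? The transition state comes at 39% of the stretch of the path in which the bonds change. The blind forecast that the transition state would be central does not hold: at the transition state the two forming and breaking bonds stand, on average, at 35% of their change in bond order; under 40% counts as early and over 60% as late, so it is early; the per cent of the stretch measures something else, the place on the way.

How high is that saddle point? A second functional, applied to the same geometries, gives a 22.1 kcal/mol barrier above the complex of the two partners, in electronic energy at ωB97M-V/def2-TZVP//B3LYP-D3(BJ)/ma-def2-SVP (with p functions on hydrogen) in a conductor-like polarizable continuum model of acetonitrile. The path's own energies give an 18.3 kcal/mol barrier above the complex of the two partners, in electronic energy at B3LYP-D3(BJ)/ma-def2-SVP (with p functions on hydrogen) in a conductor-like polarizable continuum model of acetonitrile. The blind forecast of 22.0 kcal/mol for the barrier in electronic energy above the complex of the two partners at B3LYP-D3(BJ)/ma-def2-SVP (with p functions on hydrogen) in a conductor-like polarizable continuum model of acetonitrile came out 3.7 kcal/mol too high.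

Concerning the sequence, the blind forecast that N2-C6 would change before C6-Br9 along the path has the numbers leaning against it: the bond orders on the climb put C6-Br9 ahead, though not by enough on every measure for a firm call.

What remains is the stretch beyond the saddle point. Next come the same two bonds, N2-C6 and C6-Br9: once 99% of the stretch of the path in which the bonds change lies behind, the electronic energy at B3LYP-D3(BJ)/ma-def2-SVP (with p functions on hydrogen) in a conductor-like polarizable continuum model of acetonitrile has come to 13.4 kcal/mol below the complex of the two partners; N2-C6 measures 1.61 Å (bond order 0.87), C6-Br9 measures 3.10 Å (0.03). The path goes on beyond the point at 99% of that stretch: the energy there is still 13.7 kcal/mol above the minimum at the product end of the path. The calculation gives a -27.1 kcal/mol reaction energy between the minima at the two ends of the path, in electronic energy at B3LYP-D3(BJ)/ma-def2-SVP (with p functions on hydrogen) in a conductor-like polarizable continuum model of acetonitrile.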